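`C[Si:4](C)(C)[CH2:6][C:3](c1c(F)c(F)c(F)c(F)c1F)=[O:5]`

At the reactant end of the path, the silicon atom Si4 carries three methyl groups and one further bond, to the methylene carbon C6. C6 is bonded to the carbonyl carbon C3, and C3 carries the pentafluorophenyl ring and a double bond to the oxygen atom O5. O5 has no bond to silicon on this side of the arrow. The step as drawn is `C[Si:4](C)(C)[CH2:6][C:3](c1c(F)c(F)c(F)c(F)c1F)=[O:5]>>C[Si:4](C)(C)[O:5][C:3](c1c(F)c(F)c(F)c(F)c1F)=[CH2:6]`.

The step drawn here, read from left to right, is a 1,3-shift of a silyl group from carbon to oxygen.

Reading across the arrow, Si4-C6 breaks and Si4-O5 forms. C6 and O5 are both neighbours of C3, so Si4 changes from one neighbour of C3 to the other. On the right-hand side, C3-O5 drops to a single bond and C6-C3 rises to a double bond, which leaves C6 as a terminal methylene carbon. The pentafluorophenyl ring stays on C3 and keeps all five of its fluorine atoms, and the three methyl groups stay on Si4. Silicon has four bonds on both sides of the arrow.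

Open so far are the cost of this change and the way the atoms stand along the path. What follows is electronic energy at B3LYP-D3(BJ)/def2-SVP in the gas phase wherever nothing else is named, with each barrier counted from the minimum at the reactant end of the path. By bond order is meant the Wiberg bond order in the IAO basis, by charge the IAO charge. Along the path the bonds change in one stage.

What lengths and bond orders do Si4-C6 and Si4-O5 have in the middle of the stretch in which the bonds change? 49% into the stretch of the path in which the bonds change, the electronic energy at B3LYP-D3(BJ)/def2-SVP in the gas phase stands at 35.1 kcal/mol above the minimum at the reactant end of the path; Si4-O5 is 2.03 Å long (bond order 0.35), Si4-C6 is 2.28 Å long (0.40).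

Where does the transition state lie? The transition state lies at 52% of the stretch of the path in which the bonds change.

How high is that transition state? The calculation gives a barrier in electronic energy above the minimum at the reactant end of the path at B3LYP-D3(BJ)/def2-SVP in the gas phase that comes to 35.3 kcal/mol. Beside it stands a barrier in electronic energy above the minimum at the reactant end of the path at ωB97M-V/def2-TZVP//B3LYP-D3(BJ)/def2-SVP in the gas phase that comes to 32.2 kcal/mol.

What kind of transition state is this, judged by its bonds? Judged by how far the bond changes have come at the transition state, 54% on average (under 40% early, over 60% late), the transition state is central; the per cent of the stretch says where it lies on the way, which is another measure.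

The next look goes to the two bonds at Si4. 76% into the stretch of the path in which the bonds change, the electronic energy at B3LYP-D3(BJ)/def2-SVP in the gas phase stands at 27.7 kcal/mol above the minimum at the reactant end of the path; Si4-O5 is 1.86 Å long (bond order 0.57), Si4-C6 is 2.55 Å long (0.11). The point at 76% of that stretch is not the path's end: its energy stands 36.4 kcal/mol above the minimum at the product end of the path. The whole step has a -8.7 kcal/mol reaction energy in electronic energy between the minima at the two ends of the path at B3LYP-D3(BJ)/def2-SVP in the gas phase.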